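When `[N-]=[N+]=Cc1ccccc1` adds to `CC#CSC`, which way round does the new ring close?

Let us begin with the fork. Both paths start from the same two molecules, and these are their labelled structures: `c1ccc([CH:3]=[N+:9]=[N-:5])cc1` and `CS[C:6]#[C:7]C`. Look at the first one. C3 holds the phenyl ring and a hydrogen, and it is bound to N9, which is bound to N5. That gives a chain of three atoms with C3 and N5 at its ends. Now the second one. C6 holds the methylthio group, C7 holds the methyl group, and the two are joined by a triple bond. The ends of the chain have to reach the two ends of the triple bond, and there are two ways of pairing them. The pairing is what differs between the paths.

One pairing is the methylthio-bearing carbon at carbon path: `c1ccc([CH:3]=[N+:9]=[N-:5])cc1.CS[C:6]#[C:7]C>>CS[C:6]1=[C:7](C)[N:5]=[N:9][C@@H:3]1c1ccccc1`. Here C3-C6 forms and N5-C7 forms. C3 ends up bound to the carbon with the methylthio group, and N5 to the carbon with the methyl group. The other pairing is the methylthio-bearing carbon at nitrogen path: `c1ccc([CH:3]=[N+:9]=[N-:5])cc1.CS[C:6]#[C:7]C>>CS[C:6]1=[C:7](C)[C@H:3](c2ccccc2)[N:9]=[N:5]1`. Here C3-C7 forms and N5-C6 forms. The carbon with the methylthio group is now bound to N5, and the carbon with the methyl group to C3.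

Each product is a five-membered ring made of C3, N9, N5, C6 and C7. In both, C3-N9 drops to a single bond, and C3 keeps its hydrogen and its phenyl ring. C6 and C7 end up joined by a double bond, and N5 and N9 by another.

That leaves three questions open. How far have the new bonds come when each path reaches its transition state? How high is each barrier? And where do the two transition states differ?

In both paths the reacting atoms form a ring of five atoms at the transition state. To follow the bonds we need a yardstick, and here bond orders are Wiberg bond orders in the IAO basis, at B3LYP-D3(BJ)/def2-SVP. Take the methylthio-bearing carbon at carbon path to begin with. C3-C6 stands at 28% of its change in bond order at the transition state of the methylthio-bearing carbon at carbon path, and N5-C7 stands at 25% of its change in bond order. Turn then to the other pairing. C3-C7 stands at 31% of its change in bond order at the transition state of the methylthio-bearing carbon at nitrogen path, and N5-C6 stands at 23% of its change in bond order.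

With the bonds in view, we can turn to the energy of each transition state. What follows is electronic energy at ωB97M-V/def2-TZVP on geometries from B3LYP-D3(BJ)/def2-SVP in the gas phase, with each barrier counted from the separated molecules, wherever nothing else is named. For the two barriers, the calculation finds that the barrier in electronic energy above the separated molecules at ωB97M-V/def2-TZVP//B3LYP-D3(BJ)/def2-SVP in the gas phase on the methylthio-bearing carbon at nitrogen path, 15.7 kcal/mol, and that on the methylthio-bearing carbon at carbon path, 15.7 kcal/mol, are about the same. Can the gap between them be put as one number? The barrier in electronic energy above the separated molecules at ωB97M-V/def2-TZVP//B3LYP-D3(BJ)/def2-SVP in the gas phase of the methylthio-bearing carbon at carbon path and that of the methylthio-bearing carbon at nitrogen path lie 0.0 kcal/mol apart, which counts as about the same. Is there a front runner, then? The methylthio-bearing carbon at nitrogen path and the methylthio-bearing carbon at carbon path lie too close to name a winner.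

Now for what sets the two transition states apart, one question at a time. Where along the path do they stand? The transition state is early in both paths. How much of the bond change has been made? The mean share of their change in bond order that the two forming bonds have made at the transition state of the methylthio-bearing carbon at nitrogen path, 27%, and that at the transition state of the methylthio-bearing carbon at carbon path, 26%, are about the same. How evenly do the two new bonds advance? The synchronicity at the transition state of the methylthio-bearing carbon at nitrogen path, 0.86, is smaller than that at the transition state of the methylthio-bearing carbon at carbon path, 0.94. The products come next: what energy separates each from the starting molecules? The reaction energy in electronic energy between the separate, relaxed molecules of the two sides at ωB97M-V/def2-TZVP//B3LYP-D3(BJ)/def2-SVP in the gas phase on the methylthio-bearing carbon at nitrogen path, -53.2 kcal/mol, is higher than that on the methylthio-bearing carbon at carbon path, -54.6 kcal/mol. And the two barriers on the method that supplied the geometries? The barrier in electronic energy above the separated molecules at B3LYP-D3(BJ)/def2-SVP in the gas phase on the methylthio-bearing carbon at nitrogen path, 12.5 kcal/mol, and that on the methylthio-bearing carbon at carbon path, 12.1 kcal/mol, are about the same.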